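`CC(=O)[C:4]#[N+:5][O-:9].COC(=O)[C:3]#[C:1]C(F)(F)F`

Take the two bonds that have to be made, C4-C3 and O9-C1, and find their atoms in the reaction as drawn: `CC(=O)[C:4]#[N+:5][O-:9].COC(=O)[C:3]#[C:1]C(F)(F)F>>COC(=O)[c:3]1[c:4](C(C)=O)[n:5][o:9][c:1]1C(F)(F)F`. As drawn, from left to right, this step is a 1,3-dipolar cycloaddition of a nitrile oxide to an alkyne.

And which bonds have to be broken? As drawn, none outright: every atom keeps the partners it has on the left. Two drawn bonds change their order. C4-N5, a triple bond in `CC(=O)C#[N+][O-]`, drops to a double bond. C3-C1, a triple bond in `COC(=O)C#CC(F)(F)F`, also drops to a double bond.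

What are you looking at on the left? The nitrile oxide is a short chain: an acetyl group on C4, the triple bond from C4 to N5, and O9 on N5. N5 carries a formal positive charge and O9 a formal negative charge. The alkyne has one group at each end and no hydrogen on either alkyne carbon: C3 bears a methyl ester group and C1 bears a trifluoromethyl group.

Which ends meet? C4 meets C3, the carbon with the ester group, and O9 meets C1, the carbon with the trifluoromethyl group. At the saddle point the reacting atoms C1, C3, C4, N5 and O9 form a ring of five atoms.

What is new on the right? You now have a neutral five-membered ring, closed by the two new bonds. In it, C4 bears the acetyl group, C3 the ester group, and C1 the trifluoromethyl group.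

On geometries from B3LYP-D3(BJ)/def2-SVP throughout: electronic energies in the gas phase, with barriers from the separated molecules. At M06-2X/def2-TZVP this step's barrier is 10.9 kcal/mol, at ωB97M-V/def2-TZVP 8.2 kcal/mol: a move by -2.7 kcal/mol. In its class, 107 steps computed alike, the same change comes to -2.9 kcal/mol in the median and to between -3.8 kcal/mol and -1.5 kcal/mol in eight of ten: this step lies inside that span. For a next step of this class computed alike: add the class's median to the barrier at M06-2X/def2-TZVP and allow for 1.4 kcal/mol: so near the sum came to the barrier at ωB97M-V/def2-TZVP in eight of ten or more of these steps. For this step the sum is 8.0 kcal/mol and the barrier at ωB97M-V/def2-TZVP 8.2 kcal/mol: 0.2 kcal/mol apart, within the allowance.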